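`C[C:4](=[O:8])/[CH:9]=[CH:5]/C(F)(F)F.C1C[CH:1]=[CH:2]C1`

Let us look at what is on the board. C5 carries the trifluoromethyl group and is joined to C9, which bears one hydrogen. C4, on the other side of C9, carries a methyl group and the carbonyl oxygen O8. C1 and C2 are the two alkene carbons of a five-membered ring, and each bears one hydrogen. The whole reaction as drawn is `C[C:4](=[O:8])/[CH:9]=[CH:5]/C(F)(F)F.C1C[CH:1]=[CH:2]C1>>C[C:4]1=[CH:9][C@@H:5](C(F)(F)F)[C@@H:1]2CCC[C@@H:2]2[O:8]1`. The step drawn here, read from left to right, is a hetero-Diels-Alder reaction of a heterodiene with an alkene. Two bonds form, C5-C1 and O8-C2. C4-O8 drops to a single bond, C5-C9 drops to a single bond, C1-C2 drops to a single bond, and C9-C4 rises to a double bond. The product as drawn holds a six-membered ring with one oxygen in it, fused to the five-membered ring.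

What should we expect from these structures alone? The forecaster reasoned that the trifluoromethyl group would pull electron density from C5 and that C5 would be the most electrophilic site. The ring alkene should be the nucleophilic partner. So C5-C1 should change before O8-C2, because the oxygen end should be less active and the ring should need to rotate into place. The forecaster expected no intermediate; it reasoned that the step would run in one stage. The forecaster judged the transition state to be central because C5-C1 should stand near its midpoint there and the ring should still be open. The forecaster reasoned that the trifluoromethyl group should lower the barrier somewhat. An alkene without a heteroatom donor should work against that.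

Now we follow the path from the reactant end. What follows is electronic energy at B3LYP-D3(BJ)/def2-SVP in the gas phase, with each barrier counted from the complex of the two partners, wherever nothing else is named. The bond orders are of Wiberg's kind, in the IAO basis. On the climb we watch C5-C1 and O8-C2, and at 26% of the stretch of the path in which the bonds change, the electronic energy at B3LYP-D3(BJ)/def2-SVP in the gas phase is 17.9 kcal/mol above the complex of the two partners, with C5-C1 at 2.37 Å (bond order 0.16), O8-C2 at 2.33 Å (0.11).

Where does the transition state lie? The transition state comes at 48% of the stretch of the path in which the bonds change. The blind forecast that the transition state would be central does not hold: the two forming bonds have made 38% of their change in bond order at the transition state, on average: by that measure (under 40% early, over 60% late) it is early; where it lies on the way, in per cent of the stretch, is another measure.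

How high is that transition state? The calculation gives a barrier of 28.2 kcal/mol at ωB97M-V/def2-TZVP//B3LYP-D3(BJ)/def2-SVP in the gas phase, in electronic energy, above the complex of the two partners. Beside it stands a barrier of 22.5 kcal/mol at B3LYP-D3(BJ)/def2-SVP in the gas phase, in electronic energy, above the complex of the two partners. The blind forecast of 24.0 kcal/mol for the barrier in electronic energy above the complex of the two partners at B3LYP-D3(BJ)/def2-SVP in the gas phase proved 1.5 kcal/mol too high, which counts as a hit.

Do C5-C1 and O8-C2 change together or one after the other? C5-C1 reaches half of its change at 52% of the stretch of the path in which the bonds change, and O8-C2 reaches half of its change at 60% of that stretch. The blind forecast that C5-C1 would change before O8-C2 along the path has the numbers leaning in its favour: they put C5-C1 ahead, though not by enough on every measure for a firm call. Concerning the overall course, the forecast that the path would run in one stage holds: along the path the bonds change in one stage.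

Then we return to C5-C1 and O8-C2, where at 98% of the stretch of the path in which the bonds change, the electronic energy at B3LYP-D3(BJ)/def2-SVP in the gas phase is 14.2 kcal/mol below the complex of the two partners, with C5-C1 at 1.62 Å (bond order 0.94), O8-C2 at 1.59 Å (0.85). The point at 98% of that stretch is not the path's end: its energy stands 9.9 kcal/mol above the minimum at the product end of the path. The whole path carries a reaction energy of -24.1 kcal/mol at B3LYP-D3(BJ)/def2-SVP in the gas phase, in electronic energy, between the minima at the two ends of the path.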